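I start with what is drawn. The reactant is `C=[c:6]1[o+][c:8](C)[c:4](=[CH2:2])[n:3]1[CH2-:7]`, a five-membered ring that holds one oxygen and one nitrogen. The ring oxygen carries the positive formal charge. N3 carries a methylene group, C7, with the negative formal charge. C6 lies between the oxygen and N3 and bears a methylene group outside the ring. C8 is bonded to the oxygen too, and it bears a methyl group. C4 joins C8 to N3 and carries the methylene C2.

Now the product, `C=[C:6]1O[C:8]1(C)[C:4](=[CH2:2])[N:3]=[CH2:7]`. Here C6, the oxygen and C8 make a three-membered ring. C8 keeps its methyl group and its link to C4. N3 is still bonded to C4 and is now drawn with a double bond to C7. I commit to the bookkeeping. C8-C6 forms. C6-N3 breaks. The five-membered ring opens at nitrogen, and the small ring closes across the oxygen.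

My questions are these. Where on the path does the transition state lie? How high is the climb? Where do the two bonds stand at chosen points between the two ends?

I fix the conventions before I read any figure. For the electronic bookkeeping, charges are IAO charges and bond orders are Wiberg bond orders in the IAO basis. For the energies, what follows is electronic energy at B3LYP-D3(BJ)/def2-SVP in the gas phase wherever nothing else is named, with each barrier counted from the minimum at the reactant end of the path.

I walk from the reactant end. I watch the distance between C8 and C6 across the oxygen, and the ring bond from C6 to nitrogen. 25% into the stretch of the path in which the bonds change, the electronic energy at B3LYP-D3(BJ)/def2-SVP in the gas phase stands at 25.6 kcal/mol above the minimum at the reactant end of the path; C8-C6 is 1.91 Å long (bond order 0.16), C6-N3 is 1.50 Å long (0.91).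

Next I look for the top of the path. In the calculation, the transition state comes at 50% of the stretch of the path in which the bonds change. By the measure of bond change, judged by how far the bond changes have come, the transition state is central. Each bond has its own midpoint, and I note both as computed: C8-C6 reaches half of its change at 47% of the stretch of the path in which the bonds change, and C6-N3 reaches half of its change at 56% of that stretch. As for the shape of the whole event, along the path the bonds change in one stage.

How high is the top? The path's own level yields a 34.1 kcal/mol barrier in electronic energy above the minimum at the reactant end of the path at B3LYP-D3(BJ)/def2-SVP in the gas phase. A single-point energy on the same geometries yields a 26.3 kcal/mol barrier in electronic energy above the minimum at the reactant end of the path at ωB97M-V/def2-TZVP//B3LYP-D3(BJ)/def2-SVP in the gas phase.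

I move on to the product end. The things to check there are the closed three-membered ring and the gap between C6 and the nitrogen it used to hold. 98% into the stretch of the path in which the bonds change, the electronic energy at B3LYP-D3(BJ)/def2-SVP in the gas phase stands at 7.9 kcal/mol above the minimum at the reactant end of the path; C8-C6 is 1.49 Å long (bond order 0.92), C6-N3 is 2.16 Å long (0.08).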